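Read the reaction as drawn: `C[Se@:1](=[O:2])[C:7](C)(C(C(F)F)C(F)F)[CH3:8]>>C[Se:1][OH:2].C[C:7](C(C(F)F)C(F)F)=[CH2:8]`. Se1 carries a methyl group, O2 and C7. C7 in turn carries a methyl group, a second methyl carbon, C8, which holds H8, and a methine carbon bearing two difluoromethyl groups. What has to be known before any number is asked for? Which bonds change. H8-O2 forms, H8-C8 breaks and C7-Se1 breaks, while C8-C7 rises to a double bond and Se1-O2 drops to a single bond. As drawn, from left to right, this step is a selenoxide syn elimination.

A barrier for this step is a barrier at some level, so the next thing to ask is where the structures come from. The saddle point and the minima on both sides were optimised at B3LYP-D3(BJ)/def2-SVP, and each other level named below is a single point on those geometries. Here the level is B3LYP-D3(BJ)/def2-SVP in the gas phase, energies are told in electronic energy and a barrier is measured from the reactant at its lowest located minimum, save where something else is named.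

Two things stay open. How far does the barrier differ from one level to the next, and in which direction? Does the reaction energy keep its sign from level to level?

Take the shifts in turn, and only then the barriers. What does the first single point do? From B3LYP-D3(BJ)/def2-SVP to B3LYP/6-31G(d)//B3LYP-D3(BJ)/def2-SVP the barrier, counted from the reactant at its lowest located minimum, rises by 1.5 kcal/mol; both barriers are in electronic energy in the gas phase. And the second? From B3LYP-D3(BJ)/def2-SVP to M06-2X/6-31G(d)//B3LYP-D3(BJ)/def2-SVP the barrier, counted from the reactant at its lowest located minimum, rises by 6.6 kcal/mol; both barriers are in electronic energy in the gas phase.

A shift alone leaves the barrier itself unstated, so what are the values? The geometry's own level gives the step a 17.0 kcal/mol barrier in electronic energy above the reactant at its lowest located minimum at B3LYP-D3(BJ)/def2-SVP in the gas phase. The first single point yields an 18.5 kcal/mol barrier in electronic energy above the reactant at its lowest located minimum at B3LYP/6-31G(d)//B3LYP-D3(BJ)/def2-SVP in the gas phase. For the second single point the calculation has a 23.6 kcal/mol barrier in electronic energy above the reactant at its lowest located minimum at M06-2X/6-31G(d)//B3LYP-D3(BJ)/def2-SVP in the gas phase.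

One question remains: what lies between the two sides of the step? The geometry's own level returns a reaction energy that comes to 1.1 kcal/mol in electronic energy between the separate, relaxed molecules of the two sides at B3LYP-D3(BJ)/def2-SVP in the gas phase. The first single point brings a reaction energy that comes to -6.2 kcal/mol in electronic energy between the separate, relaxed molecules of the two sides at B3LYP/6-31G(d)//B3LYP-D3(BJ)/def2-SVP in the gas phase. The second brings a reaction energy that comes to 0.8 kcal/mol in electronic energy between the separate, relaxed molecules of the two sides at M06-2X/6-31G(d)//B3LYP-D3(BJ)/def2-SVP in the gas phase.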